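`FC(F)(F)[C:6]1=[C:1](C(F)(F)F)[C@@:7]2(c3cccc(Cl)c3)O[C@@H:3]1[CH:8]=[CH:9]2`

Two oxygen-bridged bicycles differ in the group on C7, which is 3-chlorophenyl in `FC(F)(F)[C:6]1=[C:1](C(F)(F)F)[C@:7]2(c3cccc(Cl)c3)[CH:9]=[CH:8][C@H:3]1O2` and (methoxycarbonyl)methyl in `COC(=O)C[C@@:7]12[CH:9]=[CH:8][C@@H:3](O1)[C:6](C(F)(F)F)=[C:1]2C(F)(F)F`. In both, C1 and C6 each carry a trifluoromethyl group and are joined by a double bond, while C3 carries a hydrogen. An oxygen atom bridges C3 and C7, and the two-carbon unit C8 and C9 bridges them as well. The reaction breaks C7-C9 and C3-C8, which releases acetylene and leaves a furan, as drawn here for the 3-chlorophenyl member: `FC(F)(F)[C:6]1=[C:1](C(F)(F)F)[C@@:7]2(c3cccc(Cl)c3)O[C@@H:3]1[CH:8]=[CH:9]2>>FC(F)(F)[c:6]1[c:1](C(F)(F)F)[c:7](-c2cccc(Cl)c2)o[cH:3]1.[CH:9]#[CH:8]`. The varied group stands directly on C7, an atom that loses a bond.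

The forecaster reasoned that the carbonyl of the (methoxycarbonyl)methyl group would be unable to conjugate with the pi system developing at C7. The forecaster judged the effect of that group to be weak. The forecaster pictured C7 flattening toward a furan carbon with C7-C9 stretching, and it expected the 3-chlorophenyl ring to align with the forming pi system. That conjugation should stabilize the transition state of the 3-chlorophenyl member. The forecaster expected that member to have the lower barrier, and it judged the gap to be limited because the ester-bearing group would not itself be destabilizing.

Energies are given in electronic energy at ωB97M-V/def2-TZVP//B3LYP-D3(BJ)/def2-SVP in the gas phase, unless something else is named, and a barrier is counted from the reactant at its lowest located minimum. The blind forecast that the 3-chlorophenyl member would have the lower barrier holds: the barrier in electronic energy above the reactant at its lowest located minimum at ωB97M-V/def2-TZVP//B3LYP-D3(BJ)/def2-SVP in the gas phase for the (methoxycarbonyl)methyl member, 40.9 kcal/mol, is higher than that for the 3-chlorophenyl member, 39.7 kcal/mol. On the size of the gap, the blind forecast of 2.0 kcal/mol for the gap by which the 3-chlorophenyl member would lie below the other, both barriers taken in electronic energy above the reactant at its lowest located minimum at ωB97M-V/def2-TZVP//B3LYP-D3(BJ)/def2-SVP in the gas phase, came out 0.8 kcal/mol too large, which counts as a hit. In the calculation, the barrier in electronic energy above the reactant at its lowest located minimum at ωB97M-V/def2-TZVP//B3LYP-D3(BJ)/def2-SVP in the gas phase of the 3-chlorophenyl member lies 1.2 kcal/mol below that of the (methoxycarbonyl)methyl member.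

The group sits on C7. The bond to ask about next is C7-C9. In the optimised structures, C7-C9 at the transition state of the 3-chlorophenyl member, 2.19 Å, is longer than that bond at the transition state of the (methoxycarbonyl)methyl member, 2.15 Å. The other breaking bond is C3-C8, at the bridgehead C3. The computed geometries also show that C3-C8 at the transition state of the 3-chlorophenyl member, 2.06 Å, is shorter than that bond at the transition state of the (methoxycarbonyl)methyl member, 2.13 Å. Within each member, C3-C8 at the transition state of the 3-chlorophenyl member, 2.06 Å, is shorter than C7-C9, 2.19 Å, while C7-C9 at the transition state of the (methoxycarbonyl)methyl member, 2.15 Å, and C3-C8, 2.13 Å, are about the same.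

Bond orders are Wiberg bond orders in the IAO basis, at B3LYP-D3(BJ)/def2-SVP. On the progress of these bonds, at the transition state of the (methoxycarbonyl)methyl member, C7-C9 and C3-C8 are about equally far along, and the two members are about the same in the share of its change in bond order that C7-C9 has made and the share of its change in bond order that C3-C8 has made, all at the transition state. The transition state is central in both members. At the end of the step, the reaction energy in electronic energy between the separate, relaxed molecules of the two sides at ωB97M-V/def2-TZVP//B3LYP-D3(BJ)/def2-SVP in the gas phase for the 3-chlorophenyl member, 14.5 kcal/mol, is lower than that for the (methoxycarbonyl)methyl member, 15.6 kcal/mol.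

Does the barrier go along with the C3-C8 distance at the transition state here?

In this pair the lower barrier in electronic energy above the reactant at its lowest located minimum at ωB97M-V/def2-TZVP//B3LYP-D3(BJ)/def2-SVP in the gas phase goes with the shorter C3-C8 distance at the transition state.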